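`CCC[C:4]#[N+:3][S-:1].CS[CH:2]=[CH2:7]`

How high is the barrier of this step, and which number does that word stand for?

On the one partner a propyl group sits on C4, which is triple-bonded to N3. N3 carries a formal positive charge and is bonded to S1, which carries a formal negative charge. On the other partner a methylthio group sits on C2, and C7 is a bare methylene end. The step is drawn as `CCC[C:4]#[N+:3][S-:1].CS[CH:2]=[CH2:7]>>CCC[C:4]1=[N:3][S:1][C@H:2](SC)[CH2:7]1`. Two bonds form, C4-C7 and S1-C2. C7-C2 drops to a single bond, and C4-N3 drops to a double bond. The product holds a five-membered ring.

The step drawn here, read from left to right, is a 1,3-dipolar cycloaddition of a nitrile sulfide to an alkene.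

The forecaster reasoned that a nitrile sulfide was a fragile high-energy dipole. It thought the reactive dipole and the donor group on the alkene would both help the barrier down. The forecaster reasoned that the soft sulfur end would reduce the cost of distortion. The forecaster argued that a carbon-nitrogen pi bond and an alkene pi bond would give way to two new single bonds. That exchange should run strongly downhill.

For the answer in numbers, the level is ωB97M-V/def2-TZVP//B3LYP-D3(BJ)/def2-SVP in the gas phase and the energies are given in electronic energy, unless something else is named; a barrier is counted from the separated molecules. The starting figure is a barrier of 7.3 kcal/mol in electronic energy above the separated molecules at ωB97M-V/def2-TZVP//B3LYP-D3(BJ)/def2-SVP in the gas phase. On this figure, the blind forecast of 12.0 kcal/mol for the barrier in electronic energy above the separated molecules at ωB97M-V/def2-TZVP//B3LYP-D3(BJ)/def2-SVP in the gas phase lies 4.7 kcal/mol over the calculated value.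

Zero-point energy is the first term to bring in, and the calculation gives a barrier of 8.6 kcal/mol in electronic energy with zero-point energy above the separated molecules at ωB97M-V/def2-TZVP//B3LYP-D3(BJ)/def2-SVP in the gas phase. Enthalpy comes next, with a barrier of 7.9 kcal/mol in enthalpy above the separated molecules at ωB97M-V/def2-TZVP//B3LYP-D3(BJ)/def2-SVP in the gas phase. Read as a shift, going from electronic energy to enthalpy at B3LYP-D3(BJ)/def2-SVP in the gas phase moves the barrier, counted from the separated molecules, by 0.6 kcal/mol, which counts as about the same.

Free energy in the harmonic treatment brings a barrier of 21.8 kcal/mol in free energy (harmonic, 1 atm) above the separated molecules at ωB97M-V/def2-TZVP//B3LYP-D3(BJ)/def2-SVP in the gas phase. Read the same way, going from electronic energy to free energy (harmonic, 1 atm) at B3LYP-D3(BJ)/def2-SVP in the gas phase raises the barrier, counted from the separated molecules, by 14.6 kcal/mol. Treating the low modes after Grimme gives a barrier of 22.2 kcal/mol in free energy (low modes after Grimme, 1 atm) above the separated molecules at ωB97M-V/def2-TZVP//B3LYP-D3(BJ)/def2-SVP in the gas phase.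

The standard state names the reference at which a free energy is counted: a fixed pressure for a gas, a fixed concentration for dissolved species. On the molar standard state the harmonic treatment gives a barrier of 20.0 kcal/mol in free energy (harmonic, 1 M) above the separated molecules at ωB97M-V/def2-TZVP//B3LYP-D3(BJ)/def2-SVP in the gas phase. The low modes after Grimme on that same state give a barrier of 20.3 kcal/mol in free energy (low modes after Grimme, 1 M) above the separated molecules at ωB97M-V/def2-TZVP//B3LYP-D3(BJ)/def2-SVP in the gas phase.

What remains is where the step leads. The calculation finds a reaction energy of -51.4 kcal/mol in electronic energy between the separate, relaxed molecules of the two sides at ωB97M-V/def2-TZVP//B3LYP-D3(BJ)/def2-SVP in the gas phase. The blind forecast of -50.0 kcal/mol for the reaction energy in electronic energy between the separate, relaxed molecules of the two sides at ωB97M-V/def2-TZVP//B3LYP-D3(BJ)/def2-SVP in the gas phase lies 1.4 kcal/mol over the calculated value and counts as a hit. The path shows a reaction energy of -41.3 kcal/mol in electronic energy between the minima at the two ends of the path at ωB97M-V/def2-TZVP//B3LYP-D3(BJ)/def2-SVP in the gas phase. The path also shows a reaction energy of -33.2 kcal/mol in electronic energy between the minima at the two ends of the path at B3LYP-D3(BJ)/def2-SVP in the gas phase.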